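Student: How high is the barrier of this rearrangement, and how does the number depend on the level named beside it?

Start with the structure, `C1COC(/[CH:9]=[CH:6]/[CH2:2][O:7][CH:8]=[CH2:5])O1`. The oxygen O7 carries a vinyl group on one side, C8 and C5, and an allyl chain on the other, C2, C6 and C9. The far end of that chain, C9, is bonded to a carbon of a five-membered ring that holds two oxygen atoms; this ring takes no part in the change. Now follow the six labelled atoms from C5 through C8, O7, C2 and C6 to C9. The two ends, C5 and C9, are unbonded in the reactant. In the product `C1COC([C@@H:9]([CH2:5][CH:8]=[O:7])[CH:6]=[CH2:2])O1` the bond C5-C9 forms and the bond O7-C2 breaks. Around them, C8-O7 rises to a double bond, which gives an aldehyde, and C2-C6 rises to a double bond, which gives a terminal vinyl group. C5-C8 drops to a single bond, and C6-C9 drops to a single bond. C9 becomes a stereocentre that bears the dioxygen ring, the vinyl group and the chain to the aldehyde. At the saddle point the reacting atoms form a ring of six atoms, in a boat shape.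

How much energy does that arrangement cost? A word on convention: what follows is electronic energy at B3LYP-D3(BJ)/def2-SVP in the gas phase wherever nothing else is named, with each barrier counted from the reactant at its lowest located minimum. For the climb itself, the optimised structures yield a barrier of 32.9 kcal/mol in electronic energy above the reactant at its lowest located minimum at B3LYP-D3(BJ)/def2-SVP in the gas phase, and across the step they yield a -19.9 kcal/mol reaction energy in electronic energy between the separate, relaxed molecules of the two sides at B3LYP-D3(BJ)/def2-SVP in the gas phase.

What do single points at other levels say? Keeping to the nearest name, one obtains a barrier of 31.2 kcal/mol in electronic energy above the reactant at its lowest located minimum at B3LYP-D3(BJ)/6-31G(d)//B3LYP-D3(BJ)/def2-SVP in the gas phase; going from B3LYP-D3(BJ)/def2-SVP to B3LYP-D3(BJ)/6-31G(d)//B3LYP-D3(BJ)/def2-SVP, in electronic energy in the gas phase, lowers the barrier, counted from the reactant at its lowest located minimum, by 1.7 kcal/mol. Next in line is a barrier of 40.3 kcal/mol in electronic energy above the reactant at its lowest located minimum at ωB97X-D/def2-SVP//B3LYP-D3(BJ)/def2-SVP in the gas phase; here going from B3LYP-D3(BJ)/def2-SVP to ωB97X-D/def2-SVP//B3LYP-D3(BJ)/def2-SVP, in electronic energy in the gas phase, raises the barrier, counted from the reactant at its lowest located minimum, by 7.5 kcal/mol. Its triple-zeta partner has a barrier of 38.6 kcal/mol in electronic energy above the reactant at its lowest located minimum at ωB97X-D/def2-TZVP//B3LYP-D3(BJ)/def2-SVP in the gas phase, and going from B3LYP-D3(BJ)/def2-SVP to ωB97X-D/def2-TZVP//B3LYP-D3(BJ)/def2-SVP, in electronic energy in the gas phase, raises the barrier, counted from the reactant at its lowest located minimum, by 5.8 kcal/mol. The remaining level has a barrier of 40.3 kcal/mol in electronic energy above the reactant at its lowest located minimum at M06-2X/def2-TZVP//B3LYP-D3(BJ)/def2-SVP in the gas phase, and going from B3LYP-D3(BJ)/def2-SVP to M06-2X/def2-TZVP//B3LYP-D3(BJ)/def2-SVP, in electronic energy in the gas phase, raises the barrier, counted from the reactant at its lowest located minimum, by 7.4 kcal/mol.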